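Which bonds break and which are new in `C[N:4]1[C:3](=[O:9])[C:5](=O)[CH:6]=[C:2]1C1OCCO1>>C/[N:4]=[C:2](\C1OCCO1)[CH:6]=[C:5]=O.[C-:3]#[O+:9]`, and what stands on each side? As drawn, from left to right, this step is a loss of carbon monoxide from a pyrrole-2,3-dione to an imidoylketene. Two bonds break, N4-C3 and C3-C5, and both end at C3. The reactant is a five-membered ring of N4, C3, C5, C6 and C2, with a carbonyl group at each of the neighbouring atoms C3 and C5 and a double bond between C6 and C2. N4 carries a methyl group, C6 a hydrogen, and C2 a saturated five-membered ring with two oxygen atoms, joined through the carbon between those oxygens. C3 and O9 leave as carbon monoxide, drawn with a triple bond between them, a negative formal charge on C3 and a positive one on O9. The other product is an open chain. No two atoms are joined on the product side that were apart in the reactant; what is new are multiple bonds between atoms already linked. N4-C2 rises to a double bond, giving the imine unit, and C6-C2 drops to a single bond. C5-C6 rises to a double bond, and C5 now has two double bonds, one to C6 and one to its oxygen, as the ketene end of the chain.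

Reaction energies are differences between the separate, relaxed molecules of the two sides; one set of geometries, optimised at B3LYP-D3(BJ)/def2-SVP, serves both levels; electronic energies in the gas phase are used throughout. This step's reaction energy reads 38.4 kcal/mol at B3LYP-D3(BJ)/def2-SVP and 29.5 kcal/mol at ωB97M-V/def2-TZVP, a shift of -8.9 kcal/mol. In this class, with 226 steps counted, the same change of level shifts the reaction energy by -10.5 kcal/mol in the median, by -11.2 kcal/mol to -9.6 kcal/mol in eight of ten; this step, one of those counted, lies over that span. For a further step in this class, its reaction energy at B3LYP-D3(BJ)/def2-SVP less 10.5 kcal/mol stands for the one at ωB97M-V/def2-TZVP, usually to within 0.9 kcal/mol, as far as that span reaches from the median; it is the shift's spread that the margin measures: how near either level comes to the true value is another matter. Worked on this step, 38.4 kcal/mol less 10.5 kcal/mol makes 27.9 kcal/mol, where ωB97M-V/def2-TZVP gives 29.5 kcal/mol; the difference, 1.6 kcal/mol, is outside the margin.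

How often such an estimate holds was counted on some computed cases of the class; for further cases it may hold less often.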